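`n1cn(Cc2ccc(cc2)NC(CBr)=O)c2[c:8](ncnc12)[O-:1].C[CH2:5][Br:6]`

On the substrate, the negatively charged oxygen O1 sits on ring carbon C8, whose neighbours are a ring nitrogen and a ring-fusion carbon. That carbon belongs to a fused pair of rings, one six-membered and one five-membered, and the five-membered ring carries a benzyl group on nitrogen. On the bromoethane, C5 carries Br6 and a methyl group. The reaction as drawn is `n1cn(Cc2ccc(cc2)NC(CBr)=O)c2[c:8](ncnc12)[O-:1].C[CH2:5][Br:6]>>c1c(ccc(Cn2c3c(nc2)ncn[c:8]3[O:1][CH2:5]C)c1)NC(=O)CBr.[Br-:6]`.

What happens here is an SN2 attack on an alkyl halide by an aryloxide.

Two bonds have to change: O1-C5 forms and C5-Br6 breaks. The second bromine, on the bromoacetamide group of the substrate, appears unchanged in the product.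

The forecaster reasoned that the charge on O1 spreads into the fused ring system, so O1 should be a poor attacker for a negative oxygen. The forecaster expected this spreading to raise the barrier, and it thought the methyl group on C5 would raise it further. The forecaster expected the forming O1-C5 bond to be long at the transition state compared with the product, and it expected the C5-Br6 bond to be stretched there.

Now the pictures, side by side. The reactants show a C5-Br6 separation of 1.99 Å at the path's reactant end. The product shows O1-C5 of length 1.45 Å in the path's last minimum. The optimised transition state has 2.11 Å for O1-C5 and 2.51 Å for C5-Br6 at the saddle. On the forming bond, the guess of 2.00 Å for O1-C5 was 0.11 Å too short. The guess of 2.36 Å for C5-Br6 was 0.15 Å too short.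

How much bonding do those lengths carry? GFN2-xTB yielded charges and Wiberg bond orders. The saddle point has an O1-C5 bond order of 0.28 at the saddle, beside a C5-Br6 bond order of 0.49. On the ring side of O1, the computation yields a C8-O1 bond order of 1.38.

Which partner gives up electrons at the saddle point? Here the substrate has given up charge at the transition state, and the bromoethane has taken up charge at the saddle point.

How large is the barrier? The origin of both geometries and energies is OrbMol v2, which is a neural network potential. Barriers start from the complex of the two partners, in gas-phase electronic energy, except where stated. The calculation arrives at a 13.6 kcal/mol barrier. The blind guess of 18.0 kcal/mol for the barrier turned out 4.4 kcal/mol too high. The barrier is that of a single initial conformer. The potential was trained to match ωB97M-V/def2-TZVPD.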